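What could the forecaster see? It had the structures and the bonds that change. It had no number from the calculation. I start from that same position, with the step as drawn: `C[c:8]1oc(=O)[cH:9][cH:2][cH:1]1.CC(=O)[C:7]#[CH:5]>>CC(=O)[C:7]1=[CH:5][C@@H:9]2C(=O)O[C@@:8]1(C)[CH:1]=[CH:2]2`.

As drawn, from left to right, this step is a Diels-Alder reaction of a 2-pyrone with an alkyne.

Partner A is `C[c:8]1[cH:1][cH:2][cH:9]c(=O)o1`, which bears C1, C2, C8 and C9, and partner B is `[CH:5]#[C:7]C(C)=O`, which bears C5 and C7.

I read the drawing atom by atom. Partner A is a ring of six atoms. C8 carries the methyl group and the ring oxygen. C9 is joined to the carbonyl carbon of the ring. C1 and C2 lie between C8 and C9, so the four carbons run as one chain. In partner B, C7 carries the acetyl group and C5 carries a hydrogen. Two new bonds are drawn: C9-C5 forms and C8-C7 forms. The lactone link stays in the product and bridges C8 and C9. C1 and C2 are joined by a double bond in the product as drawn, C9-C2 and C1-C8 end as single bonds, and C5-C7 drops from a triple to a double bond.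

Now the reasoning from the structures. The forecaster thought the alkyne a reluctant partner. It reasoned that conjugation in the lactone would deactivate the ring of partner A. The acetyl group on C7 should compensate somewhat. The forecaster inferred a figure for the barrier from these points. On the two bonds, the forecaster expected C5 to carry the larger coefficient of the accepting orbital of partner B. It reasoned that C9 would be the freer end of the chain. The forecaster pictured C8 as a quaternary centre in the making and thought that C8-C7 would trail for that reason. So C9-C5 should be the shorter of the two at the transition state. The forecaster assumed that the ring of partner A would be only partly disrupted at that point. It concluded that the transition state would be central.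

I leave the forecast there and open the calculation. The saddle point is a true one, with a single imaginary frequency of 481i cm-1. The path has a single stage.

I begin with the geometry. The optimised structure has C9-C5 at 2.03 Å at the transition state. The forecast of 2.15 Å for C9-C5 came out 0.12 Å too long, which counts as a hit.

The other forming bond comes next, with C8-C7 at 2.43 Å. The forecast of 2.45 Å for C8-C7 came out 0.02 Å too long, which counts as a hit.

For scale, I look at the finished bonds: C9-C5 at 1.51 Å at the product end of the path and C8-C7 at 1.54 Å.

Lengths alone leave me short of a measure of progress, and I need a convention for one. Charges are IAO charges and bond orders are Wiberg bond orders in the IAO basis, at B3LYP-D3(BJ)/def2-SVP.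

The saddle point carries a bond order of 0.44 for C9-C5 at the transition state and a bond order of 0.24 for C8-C7. C9-C5 stands at 44% of its change in bond order, and C8-C7 stands at 25% of its change in bond order. On average the two forming bonds stand at 34% of their change in bond order. The blind forecast that the transition state would be central does not hold: the transition state is early.

I stay with the ring of partner A for a moment, where I find a bond order of 1.47 for C2-C1 at the transition state, a bond order of 1.32 for C9-C2 and a bond order of 1.37 for C1-C8. Over on partner B stands a bond order of 2.37 for C5-C7.

Next I ask which way the electrons go. The gap from the HOMO of partner A to the LUMO of partner B at B3LYP-D3(BJ)/def2-SVP, 4.7 eV, is smaller than the gap from the HOMO of partner B to the LUMO of partner A at B3LYP-D3(BJ)/def2-SVP, 5.7 eV. Partner A has given up 0.14 e of charge at the transition state, and partner B has taken up 0.14 e of charge at the transition state.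

Now the cost of the step. Barriers are counted from the complex of the two partners; unless something else is named they are given in electronic energy, in the gas phase, at ωB97M-V/def2-TZVP//B3LYP-D3(BJ)/def2-SVP.

Reshaping partner A takes an electronic distortion energy of partner A of 18.9 kcal/mol at B3LYP-D3(BJ)/def2-SVP in the gas phase.

Partner B takes an electronic distortion energy of partner B of 13.2 kcal/mol at B3LYP-D3(BJ)/def2-SVP in the gas phase.

Against these two stands an electronic interaction energy of -17.6 kcal/mol between the two distorted partners at the transition state at B3LYP-D3(BJ)/def2-SVP in the gas phase.

The far end of the step comes with a -33.0 kcal/mol reaction energy in electronic energy between the minima at the two ends of the path at ωB97M-V/def2-TZVP//B3LYP-D3(BJ)/def2-SVP in the gas phase.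

That leaves the height of the pass. Counted from the separated molecules, the calculation gives a 14.4 kcal/mol barrier in electronic energy above the separated molecules at B3LYP-D3(BJ)/def2-SVP in the gas phase.

Counted from the complex, the climb comes out as a 27.0 kcal/mol barrier in electronic energy above the complex of the two partners at ωB97M-V/def2-TZVP//B3LYP-D3(BJ)/def2-SVP in the gas phase. The blind forecast of 24.0 kcal/mol for the barrier in electronic energy above the complex of the two partners at ωB97M-V/def2-TZVP//B3LYP-D3(BJ)/def2-SVP in the gas phase came out 3.0 kcal/mol too low.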